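B: What does it cost to join these two species?

A: Here is the reaction as drawn: `C[C:9](=[CH2:2])c1cccc(C(C)(NC(Nc2cc3c(=O)cc([nH]c3cc2)C(OC)=O)=O)C)c1.C[CH:7]C>>c1([C:9]([CH2:2][CH:7](C)C)C)cc(ccc1)C(NC(=O)Nc1cc2c([nH]c(cc2=O)C(=O)OC)cc1)(C)C`

A: What happens here is an attack of a carbon radical at the unsubstituted end of a vinyl arene.

B: Which bonds change?

A: One bond forms, C2-C7, between the methylene carbon C2 of the substrate and C7, the radical carbon of the isopropyl radical. C2-C9 becomes single.

B: What sits on those atoms?

A: C2 carries two hydrogens. C9 carries a methyl group and the benzene ring, and C7 carries two methyl groups and one hydrogen. In the product, C9 bears the unpaired electron and is bonded to its methyl group, the ring and C2.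

B: How far apart are C2 and C7 in the transition state, and how much has the double bond stretched there?

A: The calculation returns C2-C7 at 2.33 Å at the saddle point and C2-C9 measuring 1.36 Å at the saddle point.

B: What do those two atom pairs measure on either side of it?

A: On either side stand C2-C9 measuring 1.33 Å at the path's reactant end and C2-C9 measuring 1.50 Å at the path's product end, and the new bond has C2-C7 measuring 1.54 Å at the path's product end.

B: Now the energy. How high is the climb?

A: For the energies, barriers start from the complex of both partners, in gas-phase free energy (low modes after Grimme, 298 K, 1 atm). The neural network potential OrbMol v2 produced energies and geometries. The two partners face a barrier that comes to 7.5 kcal/mol. A single arrangement and conformer of the partners was followed, and a lower one may exist.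

B: And where does the step stop?

A: For the step as drawn, the calculation shows a reaction energy that comes to -25.4 kcal/mol between the path's two minima. The potential was fitted to ωB97M-V/def2-TZVPD.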